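In the diene `FC(F)(F)[C:5]([CH:9]=[CH2:1])=[CH2:8]` the trifluoromethyl group sits on C5, an inner carbon that also carries the methylene end C8. The other inner carbon, C9, bears a hydrogen and is bonded to the methylene end C1. In the heterodienophile `FC(F)[CH:3]=[O:7]` the difluoromethyl group sits on C3, the carbon doubly bonded to O7. The product as drawn, `FC(F)[C@H:3]1[CH2:8][C:5](C(F)(F)F)=[CH:9][CH2:1][O:7]1`, is a six-membered ring containing O7, with the difluoromethyl group on C3 and the trifluoromethyl group on C5. As drawn, from left to right, this step is a hetero-Diels-Alder reaction of a diene with a heterodienophile.

Two bonds form, C8-C3 and C1-O7. C8-C5, C9-C1 and C3-O7 each drop to a single bond, while C5-C9 rises to a double bond. The transition state is exo, with the difluoromethyl group as the reference group, and its reacting atoms form a ring of six atoms. The saddle point and the minima on both sides were optimised at B3LYP-D3(BJ)/def2-SVP in gas phase; each other level here is a single point on those geometries. How high is the barrier at the level of the geometry? What figure does each of the other levels give for this saddle point? And how far does each figure stand from the first?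

Unless something else is named, an energy here is an electronic energy at B3LYP-D3(BJ)/def2-SVP in the gas phase and a barrier is counted from the separated molecules. The starting figure for this step is a 12.5 kcal/mol barrier in electronic energy above the separated molecules at B3LYP-D3(BJ)/def2-SVP in the gas phase. The first single point on these structures gives a 17.6 kcal/mol barrier in electronic energy above the separated molecules at B3LYP-D3(BJ)/def2-TZVP//B3LYP-D3(BJ)/def2-SVP in the gas phase. The next one gives a 14.7 kcal/mol barrier in electronic energy above the separated molecules at M06-2X/6-31G(d)//B3LYP-D3(BJ)/def2-SVP in the gas phase. Its partner in the series yields a 19.5 kcal/mol barrier in electronic energy above the separated molecules at M06-2X/def2-TZVP//B3LYP-D3(BJ)/def2-SVP in the gas phase. Another single point brings a 10.8 kcal/mol barrier in electronic energy above the separated molecules at PBE0-D3(BJ)/def2-SVP//B3LYP-D3(BJ)/def2-SVP in the gas phase. The remaining one comes to a 19.8 kcal/mol barrier in electronic energy above the separated molecules at ωB97M-V/def2-TZVP//B3LYP-D3(BJ)/def2-SVP in the gas phase.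

What of the whole step, from the two molecules to the ring? The calculation starts from a reaction energy of -37.3 kcal/mol in electronic energy between the separate, relaxed molecules of the two sides at B3LYP-D3(BJ)/def2-SVP in the gas phase. The first single point has a reaction energy of -29.5 kcal/mol in electronic energy between the separate, relaxed molecules of the two sides at B3LYP-D3(BJ)/def2-TZVP//B3LYP-D3(BJ)/def2-SVP in the gas phase. The next one has a reaction energy of -43.3 kcal/mol in electronic energy between the separate, relaxed molecules of the two sides at M06-2X/6-31G(d)//B3LYP-D3(BJ)/def2-SVP in the gas phase, and the step then stands at a reaction energy of -37.3 kcal/mol in electronic energy between the separate, relaxed molecules of the two sides at M06-2X/def2-TZVP//B3LYP-D3(BJ)/def2-SVP in the gas phase. Another single point brings a reaction energy of -46.4 kcal/mol in electronic energy between the separate, relaxed molecules of the two sides at PBE0-D3(BJ)/def2-SVP//B3LYP-D3(BJ)/def2-SVP in the gas phase. The series closes with a reaction energy of -36.6 kcal/mol in electronic energy between the separate, relaxed molecules of the two sides at ωB97M-V/def2-TZVP//B3LYP-D3(BJ)/def2-SVP in the gas phase.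

How far, then, does each barrier stand from the starting figure? Taking the levels in the same order, set against B3LYP-D3(BJ)/def2-SVP, B3LYP-D3(BJ)/def2-TZVP//B3LYP-D3(BJ)/def2-SVP raises the barrier, counted from the separated molecules, by 5.1 kcal/mol; both barriers are in electronic energy in the gas phase. Next in the series, set against B3LYP-D3(BJ)/def2-SVP, M06-2X/6-31G(d)//B3LYP-D3(BJ)/def2-SVP raises the barrier, counted from the separated molecules, by 2.2 kcal/mol; both barriers are in electronic energy in the gas phase. For its partner, set against B3LYP-D3(BJ)/def2-SVP, M06-2X/def2-TZVP//B3LYP-D3(BJ)/def2-SVP raises the barrier, counted from the separated molecules, by 7.0 kcal/mol; both barriers are in electronic energy in the gas phase. Then, set against B3LYP-D3(BJ)/def2-SVP, PBE0-D3(BJ)/def2-SVP//B3LYP-D3(BJ)/def2-SVP lowers the barrier, counted from the separated molecules, by 1.7 kcal/mol; both barriers are in electronic energy in the gas phase. Finally, set against B3LYP-D3(BJ)/def2-SVP, ωB97M-V/def2-TZVP//B3LYP-D3(BJ)/def2-SVP raises the barrier, counted from the separated molecules, by 7.3 kcal/mol; both barriers are in electronic energy in the gas phase.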